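`N#CC1(C#N)CC(=[S:6])C1.Clc1ccc([C:9](=[O:1])[O:3][OH:7])cc1`

I have to make S6-O7 and H7-O1 and break O7-H7 and O7-O3 in this step: `N#CC1(C#N)CC(=[S:6])C1.Clc1ccc([C:9](=[O:1])[O:3][OH:7])cc1>>N#CC1(C#N)CC(=[S:6]=[O:7])C1.Clc1ccc([C:9]([OH:1])=[O:3])cc1`. I read the left side. S6 is double-bonded to a carbon of a four-membered ring, and the ring carbon across from it carries two cyano groups. In the peracid, O7 carries H7 and is bonded to O3, O3 is bonded to C9, and O1 is the carbonyl oxygen on C9. On the right side, O7 is bonded to S6 and the former H7 to O1. As drawn, C9-O1 drops to a single bond and O3-C9 rises to a double bond.

As drawn, from left to right, this step is an oxidation of a thiocarbonyl compound at sulfur to a sulfine (a thiocarbonyl oxide) by a peracid.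

The saddle point and the minima on both sides were optimised at B3LYP-D3(BJ)/def2-SVP, in the gas phase. Every other level is a single point on those geometries. How high is the barrier at each level? What does each level give for the whole step? How far does each barrier stand from the one at the geometry's own level?

What follows is electronic energy at B3LYP-D3(BJ)/def2-SVP in the gas phase, with each barrier counted from the separated molecules, wherever nothing else is named. I start with the geometry's own level, where the calculation gives a 7.1 kcal/mol barrier in electronic energy above the separated molecules at B3LYP-D3(BJ)/def2-SVP in the gas phase. I take the other levels by name: the same functional with another basis set, then another functional with its own basis set. The saddle point then carries an 8.4 kcal/mol barrier in electronic energy above the separated molecules at B3LYP-D3(BJ)/def2-TZVP//B3LYP-D3(BJ)/def2-SVP in the gas phase. For the last level, I write down a 16.7 kcal/mol barrier in electronic energy above the separated molecules at ωB97X-D/6-311+G(d,p)//B3LYP-D3(BJ)/def2-SVP in the gas phase.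

Now the reaction energies. I keep the same order and begin with a reaction energy that comes to -33.7 kcal/mol in electronic energy between the separate, relaxed molecules of the two sides at B3LYP-D3(BJ)/def2-SVP in the gas phase. The next single points yield a reaction energy that comes to -47.0 kcal/mol in electronic energy between the separate, relaxed molecules of the two sides at B3LYP-D3(BJ)/def2-TZVP//B3LYP-D3(BJ)/def2-SVP in the gas phase. The last level yields a reaction energy that comes to -36.2 kcal/mol in electronic energy between the separate, relaxed molecules of the two sides at ωB97X-D/6-311+G(d,p)//B3LYP-D3(BJ)/def2-SVP in the gas phase.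

Now I set the barriers against the geometry's own level, in the same order. Set against B3LYP-D3(BJ)/def2-SVP, B3LYP-D3(BJ)/def2-TZVP//B3LYP-D3(BJ)/def2-SVP raises the barrier, counted from the separated molecules, by 1.3 kcal/mol; both barriers are in electronic energy in the gas phase. Set against B3LYP-D3(BJ)/def2-SVP, ωB97X-D/6-311+G(d,p)//B3LYP-D3(BJ)/def2-SVP raises the barrier, counted from the separated molecules, by 9.6 kcal/mol; both barriers are in electronic energy in the gas phase. Outside that comparison, ωB97M-V/def2-TZVP, which benchmarks usually find more accurate, gives this step a reaction energy of -45.8 kcal/mol on the same geometries. ωB97M-V/def2-TZVP also gives this step a barrier of 18.6 kcal/mol, though it may overshoot there.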